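On seeing `[H]/N=C(/C)[C:2](=C)[CH2:9]/[C:8](=N/[H])[NH2:3]`, the forecaster pictured a single four-centre fragmentation. The drawn structures fix the bookkeeping. N3 is the amino nitrogen on the amidine carbon C8. C9 is the methylene carbon that joins C8 to C2. C2 carries a terminal methylene group and the carbon of a methyl-bearing imine. In the step C2-N3 forms, C9-C2 breaks and C8-N3 breaks. One fragment, `N=[C:8]=[CH2:9]`, keeps C8 and C9; the other, `[H]/N=C(/C)[C:2](=C)[NH2:3]`, keeps C2 with the transferred amino group.

The forecaster reasoned that moving a nitrogen across so small a ring while a carbon-carbon bond is cleaved would leave the orbitals poorly aligned, so that the barrier should lie above those of six-centre pericyclic processes. It reasoned that the lone pair of N3 would be delocalised toward the neighbouring imine, which should weaken its attack on C2. In the forecaster's view C2 would behave as an ordinary alkene carbon, and its conjugation with the imine was expected to help only slightly. The forecaster thought that forming a cumulated product would make the reaction energy unfavourable or close to zero, and it inferred that the transition state should be late. The forecaster argued that nitrogen would have to be well engaged with C2 before the carbon-carbon bond gives way, so that C2-N3 should be fairly advanced at the saddle point. It expected C9-C2 to be substantially stretched there, with the two-carbon fragment largely formed.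

The geometry comes first. In the optimised saddle point the reacting atoms C2, N3, C8 and C9 form a ring of four atoms. For the new bond the calculation finds a C2-N3 distance of 1.62 Å at the transition state, to be set beside a C2-N3 distance of 1.39 Å at the product end of the path. The blind forecast of 1.95 Å for C2-N3 at the transition state came out 0.33 Å too long. The carbon-carbon bond that is given up starts from a C9-C2 distance of 1.51 Å at the reactant end of the path, and the saddle point has a C9-C2 distance of 1.94 Å at the transition state. On this second length, the forecast of 2.15 Å for C9-C2 came out 0.21 Å too long. The third bond of the ring shows a C8-N3 distance of 1.38 Å at the reactant end of the path and then a C8-N3 distance of 1.53 Å at the transition state.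

How far has each bond come? For the quantities that answer this, the charges are IAO charges and the bond orders are of Wiberg's kind, in the IAO basis, at B3LYP-D3(BJ)/def2-SVP. The ring at the saddle point carries a bond order of 0.73 for C2-N3 at the transition state, a bond order of 0.55 for C9-C2 and a bond order of 0.84 for C8-N3. Expressed as progress, C2-N3 has covered 63% of the way to its product bond order, C9-C2 has covered 45% of the way to its product bond order and C8-N3 has covered 28% of the way to its product bond order. Over the set, the three forming and breaking bonds have made 46% of their change in bond order on average. As to where the saddle point lies on the path, the blind forecast that the transition state would be late does not hold: the transition state is central. The course of the path is also settled: the path runs in two stages through a single transition state, with no minimum between them, and along the path C2-N3 changes before C8-N3.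

The energies remain. As the convention, what follows is electronic energy at ωB97M-V/def2-TZVP on geometries from B3LYP-D3(BJ)/def2-SVP in the gas phase wherever nothing else is named, with each barrier counted from the minimum at the reactant end of the path. Between the two ends the computed profile has a reaction energy in electronic energy between the minima at the two ends of the path at ωB97M-V/def2-TZVP//B3LYP-D3(BJ)/def2-SVP in the gas phase that comes to 32.0 kcal/mol. The climb to the four-membered saddle point comes out as a 93.7 kcal/mol barrier in electronic energy above the minimum at the reactant end of the path at ωB97M-V/def2-TZVP//B3LYP-D3(BJ)/def2-SVP in the gas phase. The blind forecast of 50.0 kcal/mol for the barrier in electronic energy above the minimum at the reactant end of the path at ωB97M-V/def2-TZVP//B3LYP-D3(BJ)/def2-SVP in the gas phase came out 43.7 kcal/mol too low.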